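`C[C@@H](Oc1ccc(Cl)cc1Cl)[C:2](CCc1ccc(F)cc1)=[O:7].[IrH+:4]<-1<-2<-3<-4<-5(<-[c]6([c]1(C)[c]2([c]4(C)[c-]63C)C)C)[O:3]CC[NH:6]5C`

We start with the organic partner, a ketone. C2 carries O7 by a double bond, and its flanks hold a carbon bearing a methyl group and a dichlorophenoxy group, and an ethylene chain ending in a fluorophenyl ring. This partner is bound to nothing in the drawing: no bond links it to the iridium complex beside it. Here is the step, from the ketone with the iridium hydride amine complex to the secondary alcohol with the iridium amido alkoxide: `C[C@@H](Oc1ccc(Cl)cc1Cl)[C:2](CCc1ccc(F)cc1)=[O:7].[IrH+:4]<-1<-2<-3<-4<-5(<-[c]6([c]1(C)[c]2([c]4(C)[c-]63C)C)C)[O:3]CC[NH:6]5C>>C[C@@H](Oc1ccc(Cl)cc1Cl)[C@@H:2](CCc1ccc(F)cc1)[OH:7].[Ir+:4]1<-2<-3<-4<-5(<-[c-]6([c]2(C)[c]5(C)[c]4(C)[c]63C)C)[N:6](C)CC[O:3]1`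

The step is the reduction of a carbonyl group by an iridium hydride and the amine bound beside it. An arrow shows a ligand atom that lends electrons to the metal, and arrows from neighbouring carbons stand together for one side-on hold. The source of both energies and geometries is the neural network potential OrbMol v2. The ligands of Ir4 at the start include pentamethylcyclopentadienyl and an amino alkoxide. N6 carries a methyl group, H6 and an ethylene bridge running to O3, and that bridge closes a chelate ring through Ir4. H4 sits on Ir4 alone, with the ring and the chelate as its neighbours. The whole is neutral, as the charges drawn on the metal and on its ring cancel. The two drawn molecules form one complex at the start and at the end. By the drawing, C2-H4 and O7-H6 form, and Ir4-H4 and N6-H6 break. In the end form C2 is a stereocentre, drawn with a defined configuration beside the carbon that held one from the start, while N6 keeps its methyl group and its bridge.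

Now we ask what the drawing leaves open. How far has H4 travelled at the transition state, and where is H6 by then? The hydride still bridges metal and carbon at the transition state, nearer to carbon, while the proton is on the move. Ir4-H4 is 1.60 Å before the step and 1.97 Å in the transition state. C2-H4 is 1.23 Å in the transition structure and 1.10 Å after the step. Before the step N6-H6 is 1.02 Å, at the transition state 1.09 Å; O7-H6 is 0.98 Å after the step. The saddle-point length of O7-H6 is left out, as the method fixes it less well. How straight is the path of each hydrogen? At the transition state the angle Ir4-H4-C2 comes to 150°, and the angle N6-H6-O7 measures 164° at the saddle. What becomes of the carbonyl group along the way? At the saddle point O7-C2 measures 1.32 Å; it is 1.21 Å before the step and 1.41 Å after the step. And how does the metal hold its chelate through all this? Ir4-N6 is 2.16 Å before the step, 2.12 Å at the saddle point and 1.97 Å after the step. Ir4-O3 is 2.02 Å at the saddle, against 2.07 Å before the step and 1.97 Å after the step.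

We turn to the energies. OrbMol v2 aims to copy ωB97M-V/def2-TZVPD; a small network trained at this level on like steps corrected its electronic energies. How steep is the climb, and where does the path end? The scale is gas-phase electronic energy, from the starting form. We read a 14.3 kcal/mol barrier on the board for this step. A single conformer and arrangement of the partners was followed, and a lower one is not ruled out. Counted from the start, the final form is 5.3 kcal/mol lower. Zero-point energy is not part of the electronic energies, while a hydrogen moves in this step. Only this one step of the cycle was computed.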